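`C[C@@H:13]([OH:14])[CH2:6][O:11][CH:9]=O>>C[CH:13]=[O:14].[O:11]=[CH2:6].O=[CH2:9]` is the first reaction of this case, and `CC[C:4](=O)[NH:2][CH3:12]>>CC[C:4](=O)[NH2+:2][CH2-:12]` is the second reaction. Do their barriers keep their order, and their distance from each other, on the way from electronic energy to free energy?

The first reaction starts from a single open-chain molecule, `C[C@@H:13]([OH:14])[CH2:6][O:11][CH:9]=O`. It is a formate ester that also carries a free hydroxyl group. The stereocentre C13 bears a methyl group, the hydroxyl oxygen O14 with its hydrogen H14, and the methylene carbon C6. C6 is bonded to the ester oxygen O11, and O11 to the formyl carbon C9, which holds a carbonyl oxygen and one hydrogen of its own. Read along the chain, H14, O14, C13, C6, O11 and C9 stand in a row. These six atoms form the ring at the transition state. Three bonds break: O14-H14 breaks, C13-C6 breaks and O11-C9 breaks. One bond, C9-H14, forms. C13-O14 rises to a double bond, and C6-O11 rises to a double bond. What results is three carbonyl compounds: acetaldehyde `C[CH:13]=[O:14]`, which keeps the methyl group and C13; formaldehyde `[O:11]=[CH2:6]`, built from C6 and O11; and a second formaldehyde `O=[CH2:9]`, which is the former formyl group with H14 added to C9. None of the three products bears a formal charge, the stereocentre is gone, and neither the hydroxyl group nor the ester group remains.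

The second reaction starts from `CC[C:4](=O)[NH:2][CH3:12]`, a secondary amide. Its carbonyl carbon C4 carries an ethyl group on one side and the nitrogen N2 on the other. N2 holds one hydrogen and the methyl carbon C12, and H12 is one of the three hydrogens on C12. Two bonds change in the drawing. C12-H12 breaks and N2-H12 forms; the hydrogen ends on the neighbouring atom. The product `CC[C:4](=O)[NH2+:2][CH2-:12]` is still one molecule with the same chain of carbon, nitrogen and oxygen atoms. New in it are two formal charges on adjacent atoms: N2, now with two hydrogens and four bonds, is drawn positive, and C12, left with two hydrogens, is drawn negative. The ethyl group and the carbonyl oxygen appear unchanged in the drawing.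

Set side by side, the drawings share some features. Each starting material is a neutral, open-chain carbonyl compound, an ester in one case and an amide in the other, and in each a hydrogen leaves one atom for another. The differences are several. The migrating hydrogen goes from oxygen to carbon in the hydroxy ester and from carbon to nitrogen in the amide. The ester's carbon chain is cut and two new carbonyl groups appear, whereas the amide keeps every bond between its heavy atoms. The ester ends in neutral products, the amide in a product with separated formal charges. Sorted by the count of molecules and by the part that hydrogen plays, the first reaction's one reactant molecule ends as three molecules, the second reaction's stays one; in both a hydrogen is among the atoms whose bonds form or break.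

All barriers here stand at ωB97M-V/def2-TZVP on geometries from B3LYP-D3(BJ)/def2-SVP in the gas phase; each barrier is counted from the minimum at the reactant end of the path. Temperature 298.15 K; zero-point and thermal terms from a frequency calculation at B3LYP-D3(BJ)/def2-SVP. For the first reaction, in kcal/mol: 99.8 in electronic energy, 93.6 with zero-point energy, 93.6 as an enthalpy, 93.7 as a free energy (harmonic, 1 atm), 93.6 as a free energy (low modes after Grimme, 1 M). The second reaction's barrier in kcal/mol: electronic energy 95.7; with zero-point energy 91.2; enthalpy 91.4; free energy (harmonic, 1 atm) 91.7; free energy (low modes after Grimme, 1 M) 91.3. Moving the standard state from 1 atm to 1 M leaves both free-energy barriers as they are: in each reaction one species goes in and one saddle point comes out. What is left of the last step once the standard state is set aside, -0.1 in the first reaction and -0.4 kcal/mol in the second, is the low modes' treatment after Grimme.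

Among fragmentations that pass through a six-membered ring of reacting atoms, the hydroxy ester can be placed: -6.2 kcal/mol is the first reaction's zero-point step; the 688 reactions in which one molecule ends as more, with a hydrogen among the atoms whose bonds form or break, whose changing bonds close a ring of six, have a median of -4.4, with the first tenth at -5.8 and the last at -2.9 kcal/mol: it lies below the first. For the amide, whose hydrogen goes to nitrogen, the calculation finds that the second reaction's zero-point step, -4.5 kcal/mol, lies below the first tenth of the 429 reactions in which one molecule stays one, where a hydrogen goes from carbon to nitrogen: median -3.7, first and last tenth -4.4 and -3.1 kcal/mol. With the hydroxy ester and the amide side by side, zero-point energy shifts the first reaction's barrier by -6.2 and the second reaction's by -4.5 kcal/mol; 1.7 kcal/mol lies between the two steps, and the lower one is the first reaction's. How many stretching modes of bonds to hydrogen does each molecule carry to its saddle point? In the frequency calculations, the first reaction has eight modes above 2,500 cm-1 in the reactant and seven at the saddle point; the second has nine and nine; in both the first count equals the number of bonds to hydrogen atoms. For the ester fragmentation and the amide hydrogen shift, of the two zero-point steps the modes above 2,500 cm-1 give -5.4 in the first reaction and -0.5 kcal/mol in the second reaction, 4.9 kcal/mol apart, the lower in the first reaction; all other modes together give -0.8 and -4.0 kcal/mol. For a fragmentation set against a rearrangement within one molecule, the zero-point step is the lower for the reaction whose molecule ends as more, as in 65 of 100 pairs of this kind. Between the hydroxy ester's fragmentation and the amide's hydrogen shift, the first reaction's barrier is the higher in both: by 4.1 kcal/mol in electronic energy and by 2.3 kcal/mol in free energy (low modes after Grimme, 1 M), a gap narrower by 1.8 kcal/mol.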